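The 2-thienyl member: `Clc1ccc(/[CH:5]=[S+:6]/[O-:4])cc1.c1csc([C:8]#[CH:1])c1>>Clc1ccc([C@@H:5]2[S:6][O:4][C:8](c3cccs3)=[CH:1]2)cc1`

The methyl member: `Clc1ccc(/[CH:5]=[S+:6]/[O-:4])cc1.C[C:8]#[CH:1]>>C[C:8]1=[CH:1][C@H:5](c2ccc(Cl)cc2)[S:6][O:4]1`

Each of the two reactions drawn here, read from left to right, is a 1,3-dipolar cycloaddition of a sulfine (a thiocarbonyl oxide) to an alkyne.

The 2-thienyl member and the methyl member differ in one group, the group on C8 of the alkyne: a 2-thienyl group in the one, a methyl group in the other. The sulfine is the same in both. Its carbon C5 carries one hydrogen and a benzene ring with a chlorine para to C5, and a double bond joins C5 to S6. S6 bears a formal positive charge and is singly bonded to O4, which bears a formal negative charge. The alkyne has a triple bond between C1 and C8, with a hydrogen on C1. In both reactions two new bonds form, C5-C1 and O4-C8, and no connection between two atoms is lost. C5-S6 drops to a single bond, and C1-C8, triple in the alkyne, is drawn double in the product. The changed group sits directly on C8, an atom that gains a bond. The 2-thienyl group is a thiophene ring of five atoms, attached through the ring carbon next to its sulfur; the methyl group is one carbon with three hydrogens. Each product is a neutral ring of five atoms, running C5, S6, O4, C8, C1 and back to C5. In it C8 carries the varied group, C1 its hydrogen, and C5 its hydrogen and the chlorinated benzene ring, with C5 drawn as a stereocentre.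

Each structure is optimised at B3LYP-D3(BJ)/def2-SVP, and the harmonic frequencies are computed on it at the same level; gaps of 1.0 kcal/mol or less are left uncalled; for either member a barrier is the height above the separated molecules; the level B3LYP-D3(BJ)/def2-SVP and the gas phase apply to every barrier here; 298.15 K and 1 atm, ideal gas, are the conditions of the free energies; at the saddle point the two molecules move as one: of two molecules' translation and rotation only one molecule's is left, and the free energy counts that loss where the electronic energy does not. The barriers in electronic energy are 8.0 kcal/mol for the 2-thienyl member and 9.6 kcal/mol for the methyl member; between the two lies a gap of 1.6 kcal/mol, the 2-thienyl member being the lower. The 2-thienyl member comes to a barrier of 21.3 kcal/mol in free energy, the methyl member to one of 22.6 kcal/mol; the 2-thienyl member's is the lower by 1.3 kcal/mol. With the change of the kind of energy the 2-thienyl member's barrier moves by +13.3 kcal/mol and the methyl member's by +13.0 kcal/mol; with its sign, as the methyl member's barrier less the 2-thienyl member's, the gap reads +1.6 kcal/mol and then +1.3 kcal/mol: a move of 0.3 kcal/mol. Over 562 counted pairs, made of 457 reactions of this class, a single barrier moves by a median of 13.5 kcal/mol, the gap of a pair by a median of 0.4 kcal/mol, signs left aside; eight of ten gaps stay within 0.7 kcal/mol; the order that is called in electronic energy, in 276 pairs, stands in free energy in 221, is turned round in none and is too close to call in 55; this pair is one of those counted. For a further pair of this class, take the gap in electronic energy as the estimate of the gap in free energy, usually to within 0.7 kcal/mol; the barriers themselves move at least twice as far: 13.5 kcal/mol in the median against 0.4 kcal/mol; what is counted is what the change of the kind of energy does to a pair's gap, not the error of the harmonic treatment. The gap of this pair moves by 0.3 kcal/mol, which lies within the 0.7 kcal/mol that covers eight cases of ten; and the order stands: the lower barrier is the 2-thienyl member's in electronic energy and in free energy.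

How often such an estimate holds was counted on some computed cases of the class; for further cases it may hold less often.

A basis as small as def2-SVP describes oxidised sulfur poorly. B3LYP-D3(BJ)/def2-SVP puts the electronic barriers too low: on the same geometries ωB97M-V/def2-TZVP gives 17.9 kcal/mol for the 2-thienyl member and 18.3 kcal/mol for the methyl member. By those values the two barriers are too close to rank. In free energy, by the same corrections as above, they become 31.2 kcal/mol for the 2-thienyl member and 31.3 kcal/mol for the methyl member, so there the two barriers are too close to rank.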